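`C[C:5]1=[C:9](F)[CH2:3][N:8]=[N:1][CH2:4]1`

Two bonds must break here, C3-N8 and C4-N1, and the drawn structures show no new connection between atoms. The rest is a change of order: C3-C9 and C5-C4 each rise to a double bond, C9-C5 drops to a single bond, and N1-N8 ends as the triple bond of `[N:8]#[N:1]`. The ring of `C[C:5]1=[C:9](F)[CH2:3][N:8]=[N:1][CH2:4]1` has six atoms, and C5 carries a methyl group. The second reactant, `C[C:5]1=[C:9](c2ccccc2Cl)[CH2:3][N:8]=[N:1][CH2:4]1`, differs in one place: the group on C9 is 2-chlorophenyl in place of fluoro. C9 keeps the same neighbours throughout. It is bonded to C3, the carbon end of one breaking bond, and through C5 it stands two bonds from C4, the carbon end of the other.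

What has to be known? How high is the barrier in each member, and does the swap touch it at all? Does the bond beside the group answer to the swap, or the other one, or both? Do the two bonds break evenly? Where does each reaction end?

A barrier needs a convention before it means anything: energies are given in electronic energy at ωB97M-V/def2-TZVP//B3LYP-D3(BJ)/def2-SVP in the gas phase, unless something else is named, and a barrier is counted from the reactant at its lowest located minimum. Now the two members. From the fluoro member to the 2-chlorophenyl member the barrier in electronic energy above the reactant at its lowest located minimum at ωB97M-V/def2-TZVP//B3LYP-D3(BJ)/def2-SVP in the gas phase goes up by 1.1 kcal/mol, from 13.7 kcal/mol to 14.8 kcal/mol. Is that gap the same at the level of the geometries? In the calculation, the barrier in electronic energy above the reactant at its lowest located minimum at B3LYP-D3(BJ)/def2-SVP in the gas phase for the fluoro member, 10.7 kcal/mol, and that for the 2-chlorophenyl member, 11.7 kcal/mol, are about the same.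

A barrier is one number, and the transition states carry the detail. C3 is bonded to C9, the atom that carries the group. What has become of C3-N8 at the transition state? In the optimised structures, C3-N8 at the transition state of the fluoro member, 1.88 Å, is longer than that bond at the transition state of the 2-chlorophenyl member, 1.81 Å. C4 stands further off. What of C4-N1? Here, C4-N1 at the transition state of the 2-chlorophenyl member, 1.88 Å, is longer than that bond at the transition state of the fluoro member, 1.80 Å.

Does a difference in length inside one member mean that one bond has come further than the other? For what comes next, bond orders are Wiberg bond orders in the IAO basis and charges are IAO charges, at B3LYP-D3(BJ)/def2-SVP. C3-N8 and C4-N1 are about equally far along at the transition state of the fluoro member, and C4-N1 and C3-N8 are about equally far along at the transition state of the 2-chlorophenyl member. Where on the path do these saddle points stand? The calculation finds that the transition state is early in both members.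

A sceptic also asks about charge, beginning at the atom beside the group. What does C3 carry at the saddle point? Computed, the charge on C3 at the transition state of the fluoro member, -0.26 e, is more negative than that at the transition state of the 2-chlorophenyl member, -0.21 e. For the remaining atoms of the two breaking bonds, the two members are about the same in the charge on C4, the charge on N1 and the charge on N8, all at the transition state.

Where does the step end? Each reaction delivers a diene, `C=C(C)C(=C)F` or `C=C(C)C(=C)c1ccccc1Cl`, along with `N#N`. The reaction energy in electronic energy between the separate, relaxed molecules of the two sides at ωB97M-V/def2-TZVP//B3LYP-D3(BJ)/def2-SVP in the gas phase for the fluoro member, -38.9 kcal/mol, is lower than that for the 2-chlorophenyl member, -34.4 kcal/mol.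

And the bond lengths at the transition state: which of them goes with the barrier in this pair?

In this pair the lower barrier in electronic energy above the reactant at its lowest located minimum at ωB97M-V/def2-TZVP//B3LYP-D3(BJ)/def2-SVP in the gas phase goes with the shorter C4-N1 distance at the transition state.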